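`[Pd+:5]<-1([CH2:4][CH2:1]c2cccc(-c3nc4ccccn4c3-c3ccccc3)c2)<-[P:2](C(C)C)(C(C)C)CC[P:3]1(C(C)C)C(C)C`

The organic partner is a two-carbon chain held on palladium Pd5 through C4, and C1 carries a benzene ring. At its meta position that ring bears a fused imidazopyridine unit with a phenyl group of its own. The step is drawn here: `[Pd+:5]<-1([CH2:4][CH2:1]c2cccc(-c3nc4ccccn4c3-c3ccccc3)c2)<-[P:2](C(C)C)(C(C)C)CC[P:3]1(C(C)C)C(C)C>>[PdH+:5]<-1<-2(<-[P:3](C(C)C)(C(C)C)CC[P:2]2(C(C)C)C(C)C)<-[CH:1](c2cc(ccc2)-c2nc3n(cccc3)c2-c2ccccc2)=[CH2:4]1`. What happens here is a beta-hydride elimination at cationic palladium. In the starting complex Pd5 bears bis(diisopropylphosphino)ethane, and P2 and P3 close a chelate ring on the metal. Behind both geometries and energies stands the neural network potential OrbMol v2. An arrow in the drawing marks a ligand atom that lends electrons to the metal, and neighbouring carbons with arrows are held side-on as one unit. Though it is not drawn, at the start H1 and C1 are already held by Pd5, an agostic contact. By the drawing, Pd5-H1 forms, and C1-H1 breaks; C1 joins Pd5 as part of the bound alkene. At the start C4 stands across Pd5 from P3, at the end the former H1 from P2, and no rearranged form was calculated. The system is a singly charged cation, computed without a counterion.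

The forecaster was given a note on the starting form, the drawing and the kind of step, and no number. It judged the start already far along the path: the cationic metal was electron-poor and its contact with C1 and H1 had stretched that bond, leaving a short slide of H1 from carbon to metal with no ligand lost and a small barrier. It took the rigid chelate and its strong donation to favour a compact geometry and to help Pd5 push electrons into the carbon-hydrogen antibonding orbital, while the aryl group on C1 eased the release of this benzylic hydrogen and the distant fused unit did little. Against this it weighed the hydride placed opposite a phosphorus, a poor pairing, and the weak back-donation from palladium to an alkene, and it judged the step mildly uphill. It set the barrier just above the end point, and from the uphill course it took the saddle point to be late, with H1 almost bonded to Pd5 and C1-H1 substantially broken.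

The calculation then gave its own account, beginning with the energies. OrbMol v2 aims to copy ωB97M-V/def2-TZVPD, and a small network taught at that level on similar steps corrected its electronic energies. Zero-point energy is left out of the electronic energies, and a hydrogen moves in this step. Numbers mean gas-phase electronic energy, measured from the starting minimum. The path requires a climb of 5.1 kcal/mol to the saddle point. The path began from a single initial conformer. The guess of 5.0 kcal/mol for the barrier ended up 0.1 kcal/mol too low. The second minimum sits 3.2 kcal/mol above the first. On end minus start the forecaster said 3.0 kcal/mol, which is 0.2 kcal/mol too low. One barrier of the step, forward or back, is near the error of the method.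

The geometries follow, starting with the moving hydrogen. C1-H1 is 1.19 Å at the start and 1.69 Å at the saddle. The guess for C1-H1 in the transition state, 1.50 Å, came out 0.19 Å too short. At the transition state Pd5-H1 is 1.59 Å, at the end 1.57 Å. The guess of 1.60 Å for Pd5-H1 at the saddle point turned out 0.01 Å too long. The chain comes next, as it turns into the alkene held on the metal. Pd5-C1 is 2.33 Å at the start and 2.29 Å in the transition structure. Pd5-C4 passes from 2.04 Å through 2.16 Å at the saddle to 2.29 Å. C4-C1 passes from 1.50 Å through 1.41 Å at the saddle point to 1.37 Å. The chelate closes the account. At the start Pd5-P2 is 2.26 Å, at the saddle point 2.33 Å, at the end 2.38 Å. Pd5-P3 runs from 2.35 Å at the start to 2.29 Å in the transition structure and to 2.24 Å at the end.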